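Ring first: at the saddle point of `COC[N:6]=[N+:9]=[N-:5].C/[CH:8]=[CH:7]/C1CCC1>>COC[N:6]1[N:9]=[N:5][C@@H:7](C2CCC2)[C@@H:8]1C` the reacting atoms form a ring of five, N6, N9, N5, C7 and C8.

As drawn, from left to right, this step is a 1,3-dipolar cycloaddition of an azide to an alkene.

Reading the structures: N6 carries the methoxymethyl group, N9 is the middle nitrogen of the azide and N5 its open end. On the alkene, C7 bears the cyclobutyl group and C8 the methyl group. N6-C8 and N5-C7 are the two new bonds. C8-C7 drops to a single bond, and so does N6-N9. The drawn product has a ring of five atoms.

The saddle point and the minima on both sides were optimised at B3LYP-D3(BJ)/def2-SVP in the gas phase; the other levels here are single points on those geometries. Open questions for my later self: how high is the barrier at each level, where does the product lie at each level, and how far does each barrier stand from the value at the geometry's own level?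

Convention for these notes: unless the sentence names something else, read every energy as electronic energy at B3LYP-D3(BJ)/def2-SVP in the gas phase and every barrier as measured from the separated molecules.

Barriers, then. The geometry's own level gives a 13.3 kcal/mol barrier above the separated molecules, in electronic energy at B3LYP-D3(BJ)/def2-SVP in the gas phase. The first single point comes to a 12.5 kcal/mol barrier above the separated molecules, in electronic energy at B3LYP-D3(BJ)/6-31G(d)//B3LYP-D3(BJ)/def2-SVP in the gas phase. Changing over to the next name on my list, the calculation has a 19.5 kcal/mol barrier above the separated molecules, in electronic energy at M06-2X/6-311+G(d,p)//B3LYP-D3(BJ)/def2-SVP in the gas phase. Third among the single points stands a 17.8 kcal/mol barrier above the separated molecules, in electronic energy at PBE0-D3(BJ)/def2-TZVP//B3LYP-D3(BJ)/def2-SVP in the gas phase. Fourth comes a 20.4 kcal/mol barrier above the separated molecules, in electronic energy at ωB97M-V/def2-TZVP//B3LYP-D3(BJ)/def2-SVP in the gas phase. Last on my list is a 22.5 kcal/mol barrier above the separated molecules, in electronic energy at ωB97X-D/def2-TZVP//B3LYP-D3(BJ)/def2-SVP in the gas phase.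

Now the product side, in the same order of levels. The geometry's own level has a reaction energy that comes to -32.6 kcal/mol between the separate, relaxed molecules of the two sides, in electronic energy at B3LYP-D3(BJ)/def2-SVP in the gas phase. The first single point yields a reaction energy that comes to -33.7 kcal/mol between the separate, relaxed molecules of the two sides, in electronic energy at B3LYP-D3(BJ)/6-31G(d)//B3LYP-D3(BJ)/def2-SVP in the gas phase. The second has a reaction energy that comes to -35.9 kcal/mol between the separate, relaxed molecules of the two sides, in electronic energy at M06-2X/6-311+G(d,p)//B3LYP-D3(BJ)/def2-SVP in the gas phase. The third gives a reaction energy that comes to -33.9 kcal/mol between the separate, relaxed molecules of the two sides, in electronic energy at PBE0-D3(BJ)/def2-TZVP//B3LYP-D3(BJ)/def2-SVP in the gas phase. The fourth yields a reaction energy that comes to -35.0 kcal/mol between the separate, relaxed molecules of the two sides, in electronic energy at ωB97M-V/def2-TZVP//B3LYP-D3(BJ)/def2-SVP in the gas phase. The fifth comes to a reaction energy that comes to -32.5 kcal/mol between the separate, relaxed molecules of the two sides, in electronic energy at ωB97X-D/def2-TZVP//B3LYP-D3(BJ)/def2-SVP in the gas phase.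

Last question: how far does each barrier stand from the reference? Taking the single points in turn, with B3LYP-D3(BJ)/def2-SVP as the reference, B3LYP-D3(BJ)/6-31G(d)//B3LYP-D3(BJ)/def2-SVP moves the barrier, counted from the separated molecules, by no more than 0.8 kcal/mol, in electronic energy in the gas phase: the two values count as about the same. For the second one, with B3LYP-D3(BJ)/def2-SVP as the reference, M06-2X/6-311+G(d,p)//B3LYP-D3(BJ)/def2-SVP gives a barrier, counted from the separated molecules, that is 6.2 kcal/mol higher, in electronic energy in the gas phase. On to the third: with B3LYP-D3(BJ)/def2-SVP as the reference, PBE0-D3(BJ)/def2-TZVP//B3LYP-D3(BJ)/def2-SVP gives a barrier, counted from the separated molecules, that is 4.5 kcal/mol higher, in electronic energy in the gas phase. For the fourth, with B3LYP-D3(BJ)/def2-SVP as the reference, ωB97M-V/def2-TZVP//B3LYP-D3(BJ)/def2-SVP gives a barrier, counted from the separated molecules, that is 7.1 kcal/mol higher, in electronic energy in the gas phase. And for the fifth, with B3LYP-D3(BJ)/def2-SVP as the reference, ωB97X-D/def2-TZVP//B3LYP-D3(BJ)/def2-SVP gives a barrier, counted from the separated molecules, that is 9.2 kcal/mol higher, in electronic energy in the gas phase.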